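Let us begin at the reactant end of the path, before any bond has started to change. Written with its labels, the step runs `C[C:1](=[O:5])[O:3][C@@H:6](c1cccc(C#N)c1)[CH3:8]>>C[C:1]([OH:5])=[O:3].N#Cc1cccc([CH:6]=[CH2:8])c1`. The step drawn here, read from left to right, is an ester pyrolysis (syn elimination of an acid from a carboxylic or carbonic ester).

What do you have in front of you at this end? One molecule, `C[C:1](=[O:5])[O:3][C@H:6]([CH3:8])c1cccc(C#N)c1`: an acetate ester. Look at the ester group. C1 is its carbonyl carbon, and it carries a methyl group, a double bond to O5 and a single bond to O3. O3 is the ester oxygen, and its second bond runs to C6. And what sits on C6? One hydrogen, a benzene ring and the methyl carbon C8, and C6 is a stereocentre as drawn. The benzene ring carries a cyano group meta to C6. On C8 sit three hydrogens, and one of them is named H8.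

Which atoms does the step touch? Six of them: H8, C8, C6, O3, C1 and O5. The cyano group, the benzene ring and the methyl group on C1 come through as drawn. Now follow H8. It leaves C8 and lands on O5: the H8-C8 bond breaks and the H8-O5 bond forms. The C6-O3 bond breaks as well. Three further bonds change only their order: C8-C6 rises to a double bond, O3-C1 rises to a double bond, and C1-O5 drops to a single bond.

What do you find at the other end? Two molecules. The first, `C[C:1](=[O:3])[OH:5]`, is acetic acid. Its O5 now carries the former H8 and is the hydroxyl oxygen, and O3, once the ester oxygen, is the carbonyl oxygen, so the two oxygens have traded roles. The second, `[CH2:8]=[CH:6]c1cccc(C#N)c1`, has C6 and C8 as its vinyl group. C6 still bears its hydrogen and the benzene ring, and C8 has two hydrogens left. The cyano group stands meta to that vinyl group, as it stood to C6 in the ester.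

And between the two ends? At the saddle point the reacting atoms form a ring of six atoms, running H8, O5, C1, O3, C6, C8 and back to H8.

How far a bond has come means the share that it has made of its change in Wiberg bond order between the path's two ends; energies are electronic, at B3LYP-D3(BJ)/def2-SVP, in the gas phase, counted from the minimum at the reactant end of the path. The barrier comes to 42.0 kcal/mol, the reaction energy to +8.8 kcal/mol. At the saddle point H8-O5 measures 1.37 Å (bond order 0.32), H8-C8 measures 1.27 Å (bond order 0.52) and C6-O3 measures 2.11 Å (bond order 0.30). There the three forming and breaking bonds have come 51% of their way on the mean; in its class, 68 steps computed alike, the median is 53% and eight of ten lie between 50% and 55%: this step lies at the lower edge of that span, within a point of its end. These steps split at their median reaction energy, +9.2 kcal/mol: the less uphill half has its saddle points at a median of 52%, the other half at 54%: 2 points apart, the less uphill half the less far along, but step by step the tie is weak (a correlation of +0.36 between reaction energy and progress; under +0.50): in this class the two halves do not part clearly; this step is of the less uphill half. Three classes computed alike, in the order of their median reaction energies, each with that median and with the median of how far the bonds have come at its saddle points: 258 steps of the kind a 1,3-dipolar cycloaddition of an azomethine ylide to an alkene: -43.0 kcal/mol, 27%; 96 steps of the kind a Wolff rearrangement: -23.2 kcal/mol, 40%; this step's own class, 68 steps: +9.2 kcal/mol, 53%. Within 3 points of the median of this step's class: there lie eight of ten or more of its steps, and so much a next step of the class has to allow for. At the more reliable ωB97M-V/def2-TZVP the median reaction energy for the 1,3-dipolar cycloaddition of an azomethine ylide to an alkene would be about -52 kcal/mol in place of -43.0 kcal/mol. At ωB97M-V/def2-TZVP the median reaction energy for the Wolff rearrangement would be about -33 kcal/mol in place of -23.2 kcal/mol.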